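`CC(=O)N(C)[C:8]1=[C:3](C(F)(F)F)[C@@H:6]2CC[C@H:4]1[C:5]2=[O:7]>>CC(=O)N(C)[C:8]1=[CH:4]CC[CH:6]=[C:3]1C(F)(F)F.[C-:5]#[O+:7]`

`CCC[C:8]1=[C:3](C(F)(F)F)[C@H:6]2CC[C@@H:4]1[C:5]2=[O:7]>>CCC[C:8]1=[CH:4]CC[CH:6]=[C:3]1C(F)(F)F.[C-:5]#[O+:7]`

Each of the two reactions drawn here, read from left to right, is a cheletropic loss of carbon monoxide from a cyclic ketone to a diene.

Same skeleton in the acetyl(methyl)amino member and the propyl member: each reactant is a bicyclic ketone, a six-membered carbon ring spanned by a one-carbon carbonyl bridge. Going round the labels, C5 is the carbonyl carbon, double-bonded to O7 and joined to the bridgeheads C4 and C6. C6 is bonded to C3, C3 is double-bonded to C8, and C8 is bonded to C4. The two remaining ring carbons are methylene groups linking C6 and C4 on the other side. C3 carries a trifluoromethyl group in both reactants.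

The bonds that break are C6-C5 and C4-C5, the same pair in each member, and no bond between new partners forms. In the ring, C6-C3 rises to a double bond, C8-C4 rises to a double bond, and C3-C8 drops to a single bond; in the departing bridge, C5-O7 rises to a triple bond.

The one change is the group on C8. In the acetyl(methyl)amino member, C8 bears a nitrogen that also carries a methyl group and an acetyl group. In the propyl member, C8 bears a straight three-carbon chain. Either way the group sits directly on a reacting atom, one whose ring bonds change order, and C8 is bonded to C4, one end of a breaking bond.

The products are carbon monoxide, from C5 and O7, and a six-membered ring diene that keeps the varied group on C8 and the trifluoromethyl group on C3.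

The energies in both media rest on the geometries optimised in the gas phase; two barriers that lie 1.0 kcal/mol or less apart count as too close to call; the kind of energy and the level stay the same throughout: electronic energy, at B3LYP-D3(BJ)/def2-SVP; either member's barrier starts from the reactant at its lowest located minimum.

In the gas phase one finds a barrier of 37.3 kcal/mol for the acetyl(methyl)amino member and of 35.7 kcal/mol for the propyl member, a gap of 1.6 kcal/mol with the propyl member as the lower.

In a conductor-like polarizable continuum model of toluene the calculation gives 37.8 kcal/mol for the acetyl(methyl)amino member and 36.7 kcal/mol for the propyl member: the two lie 1.1 kcal/mol apart, and the propyl member has the lower barrier.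

Going from the gas phase to the conductor-like model of toluene, the barrier of the acetyl(methyl)amino member moves by +0.5 kcal/mol, that of the propyl member by +1.0 kcal/mol; with its sign, as the propyl member's barrier less the acetyl(methyl)amino member's, the gap reads -1.6 kcal/mol and then -1.1 kcal/mol: a move of 0.5 kcal/mol.

For the 320 pairs counted in this class, which 264 reactions make up, a gap moves by 0.1 kcal/mol in the median where a barrier moves by 1.1 kcal/mol (sizes alone), and by 0.3 kcal/mol or less in eight pairs of ten; the order that is called in the gas phase, in 131 pairs, stands in the conductor-like model of toluene in 122, is turned round in none and is too close to call in 9; this pair is among those counted.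

Where a further pair of the class comes in, take the gap in the gas phase as the estimate of the gap in the conductor-like model of toluene, usually to within 0.3 kcal/mol; the barriers themselves move at least twice as far: 1.1 kcal/mol in the median against 0.1 kcal/mol; the 0.3 kcal/mol comes from the spread of the gaps' moves and says nothing of the error of the continuum model.

Worked on this pair: a move of 0.5 kcal/mol, beyond the allowance of 0.3 kcal/mol; the pair's order holds: the propyl member has the lower barrier in the gas phase and in the conductor-like model of toluene.

How often such an estimate holds was counted on some computed cases of the class; for further cases it may hold less often.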